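The difluoromethyl member is drawn as `C/[CH:8]=[CH:1]/[CH2:7][B-:9](F)(F)[N+:6](C(F)F)=[CH2:5]>>C[C@@H:8]([CH2:5][N:6](C(F)F)[B:9](F)F)[CH:1]=[CH2:7]`, and the cyclopropyl member as `C/[CH:8]=[CH:1]/[CH2:7][B-:9](F)(F)[N+:6](C1CC1)=[CH2:5]>>C[C@H:8]([CH2:5][N:6](C1CC1)[B:9](F)F)[CH:1]=[CH2:7]`.

Each of the two reactions drawn here, read from left to right, is a transfer of the allyl group from boron to the imine carbon within the adduct of an allylborane with an imine, over a ring of six, giving an aminoborane.

Both members start from the same frame. Boron B9 carries two fluorines, a formal negative charge and the butenyl chain C7-C1-C8, whose C8-C1 double bond is trans and whose end C8 bears a methyl group. B9 is also bonded to N6, which has a formal positive charge and a double bond to the methylene carbon C5. In both members the new bond C8-C5 forms and C7-B9 breaks. C8-C1 drops to a single bond, C1-C7 rises to a double bond, and N6-C5 drops to a single bond. The one group that is changed stands on N6: the difluoromethyl member has a carbon bearing two fluorines and one hydrogen there, the cyclopropyl member a three-membered carbon ring joined through one of its carbons. N6 is thus a reacting atom, while the atoms of the group take part in no bond that forms or breaks. Each product is an aminoborane: N6 is bonded to C5, to the changed group and to B9, which keeps its two fluorines, and neither N6 nor B9 has a formal charge. C5 is joined to C8, a stereocentre that carries the methyl group, one hydrogen and the vinyl group C1-C7, with C7 as its methylene end.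

Both media use one set of geometries, optimised in the gas phase; electronic energy and the level B3LYP-D3(BJ)/def2-SVP apply to every barrier here; for either member a barrier is the height above the reactant at its lowest located minimum; a gap is called only where it is larger than 1.0 kcal/mol. Each member's transition state is a boat; the chair paths are not compared here. In the gas phase the calculation gives 4.6 kcal/mol for the difluoromethyl member and 11.8 kcal/mol for the cyclopropyl member: the difluoromethyl member has the lower barrier, by 7.2 kcal/mol. The difluoromethyl member comes to a barrier of 6.6 kcal/mol in a conductor-like polarizable continuum model of acetonitrile, the cyclopropyl member to one of 14.6 kcal/mol: the difluoromethyl member has the lower barrier, by 8.0 kcal/mol. With the change of medium the difluoromethyl member's barrier moves by +2.0 kcal/mol and the cyclopropyl member's by +2.8 kcal/mol: the gap (the cyclopropyl member's barrier less the difluoromethyl member's) goes from +7.2 kcal/mol to +8.0 kcal/mol and so moves by 0.8 kcal/mol. With 213 pairs of 158 reactions of this class counted, 2.0 kcal/mol is the median size of a barrier's move and 0.5 kcal/mol that of a gap's; eight of ten gaps move by 1.0 kcal/mol or less; 136 of the pairs have a gap that is called in the gas phase: in the conductor-like model of acetonitrile the order is kept in 119 of these, turned round in none and too close to call in 17; this pair is among those counted. If a further pair of this class is in question, the gap in the conductor-like model of acetonitrile is estimated as the gap in the gas phase, plus or minus 1.0 kcal/mol in eight cases of ten; against a gap's 0.5 kcal/mol, a barrier's own median move is 2.0 kcal/mol: twice as much or more; what is counted is what the change of medium does to a pair's gap, not the error of the continuum model. This pair's gap moves by 0.8 kcal/mol, within the allowance of 1.0 kcal/mol; the difluoromethyl member has the lower barrier in the gas phase and in the conductor-like model of acetonitrile alike: the order holds.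

How often such an estimate holds was counted on some computed cases of the class; for further cases it may hold less often.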